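I start with what the forecaster had in front of it. It had the structures, the bonds that change, the level of theory and the medium. It had no number from the calculation: no energy, no distance, no bond order. I take the same seat and write the step down.

`C/[CH:5]=[S+:2]/[O-:8].FC(F)[C:3]1=[CH:4]CCCC1>>C[C@H:5]1[S:2][O:8][C@@:3]2(C(F)F)CCCC[C@@H:4]12`

As drawn, from left to right, this step is a 1,3-dipolar cycloaddition of a sulfine (a thiocarbonyl oxide) to an alkene.

The ring that holds the reacting double bond sits under the dipole's middle atom, and the group on that ring's reacting carbon points away from that atom.

I need names for the two molecules: partner A is `C/[CH:5]=[S+:2]/[O-:8]`, which bears S2, C5 and O8, and partner B is `FC(F)[C:3]1=[CH:4]CCCC1`, which bears C3 and C4.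

Now I read the drawing. Partner A is a chain of three heavy atoms in a row: C5, S2, O8. C5 carries a methyl group and a hydrogen. C5 is double-bonded to S2. S2 bears a formal plus charge and O8 a formal minus charge. Partner B is a six-membered carbon ring with one double bond, between C3 and C4. C3 carries the difluoromethyl group. C4 carries a hydrogen.

Next, the product. C5-C4 forms. O8-C3 forms. That makes two new bonds and one new ring of five atoms: S2, O8, C3, C4 and C5. S2 stays bonded to both C5 and O8. C5-S2 drops to a single bond. C4-C3 drops to a single bond. The new ring shares that bond with the old six-membered ring.

So much for the drawing. Now the forecaster's reasoning, step by step.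

The forecaster judged the alkene a poor partner for a dipole. It reasoned that the loss of both pi systems would be offset by two new sigma bonds. From that it guessed a figure for the climb above the complex of the two partners.

Then it turned to distances. The forecaster thought the sulfine carbon would be the more polarizable end of the dipole. It expected that carbon to reach for C4. The forecaster judged the oxygen to be the harder end. It reasoned that O8-C3 should form at a quaternary-to-be centre and should therefore trail C5-C4. The forecaster expected O8-C3 to be noticeably longer than C5-C4 at the saddle point.

Last came the look of the saddle point. The forecaster pictured both bonds still beyond their final lengths with the ring taking shape. It concluded that the saddle point should sit at a central position on the path.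

Now the calculation, and distances go first. The optimised saddle point has C5-C4 at 2.17 Å at the transition state. The forecast of 2.20 Å for C5-C4 was 0.03 Å too long, which counts as a hit.

The oxygen end has O8-C3 at 2.17 Å. The forecast of 2.40 Å for O8-C3 was 0.23 Å too long.

I want the end point of both distances too. The closed ring has C5-C4 at 1.55 Å at the product end of the path and O8-C3 at 1.43 Å.

Distances alone give me no electron count, so I need one convention before going on: bond orders are Wiberg bond orders in the IAO basis, at B3LYP-D3(BJ)/def2-SVP. The saddle point carries a bond order of 0.41 for C5-C4 at the transition state and a bond order of 0.29 for O8-C3. The old framework carries a bond order of 1.29 for C5-S2, a bond order of 1.45 for C4-C3 and a bond order of 1.12 for S2-O8.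

How far along is that? C5-C4 stands at 42% of its change in bond order, and O8-C3 stands at 31% of its change in bond order. On average the two forming bonds stand at 36% of their change in bond order. The pair also shows a synchronicity of 0.85 at the transition state. The blind forecast that the transition state would be central does not hold: the saddle point is early.

The path has a single stage. That leaves one climb to size up, and energies need their convention: unless something else is named, an energy here is an electronic energy at ωB97M-V/def2-TZVP on geometries from B3LYP-D3(BJ)/def2-SVP in the gas phase, and a barrier is counted from the complex of the two partners.

The frontier orbitals come next. Partner A has the HOMO of partner A at -6.7 eV at B3LYP-D3(BJ)/def2-SVP and the LUMO of partner A at -2.0 eV at B3LYP-D3(BJ)/def2-SVP. Partner B has the HOMO of partner B at -7.0 eV at B3LYP-D3(BJ)/def2-SVP and the LUMO of partner B at -0.1 eV at B3LYP-D3(BJ)/def2-SVP. The gap from the HOMO of partner B to the LUMO of partner A at B3LYP-D3(BJ)/def2-SVP, 5.0 eV, is smaller than the gap from the HOMO of partner A to the LUMO of partner B at B3LYP-D3(BJ)/def2-SVP, 6.7 eV.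

Then the balance of the whole step. The calculation arrives at a -28.0 kcal/mol reaction energy in electronic energy between the minima at the two ends of the path at ωB97M-V/def2-TZVP//B3LYP-D3(BJ)/def2-SVP in the gas phase.

What does it cost to bend the partners into their saddle-point shapes? The electronic distortion energy of partner A at B3LYP-D3(BJ)/def2-SVP in the gas phase, 14.8 kcal/mol, is larger than that of partner B, 12.1 kcal/mol. The 14.8 kcal/mol of electronic energy to distort partner A, the 12.1 kcal/mol of electronic energy to distort partner B and the electronic interaction energy of -20.3 kcal/mol between them add up to the barrier of 6.6 kcal/mol in electronic energy above the separated molecules at B3LYP-D3(BJ)/def2-SVP in the gas phase.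

One figure remains, the climb itself. The step has a barrier in electronic energy above the complex of the two partners at ωB97M-V/def2-TZVP//B3LYP-D3(BJ)/def2-SVP in the gas phase that comes to 25.3 kcal/mol. The blind forecast of 21.0 kcal/mol for the barrier in electronic energy above the complex of the two partners at ωB97M-V/def2-TZVP//B3LYP-D3(BJ)/def2-SVP in the gas phase was 4.3 kcal/mol too low.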